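The oxazol-2-yl member: `C1CC1[N+:3](=[CH2:7])[O-:1].c1coc(C[C:5]#[CH:2])n1>>c1coc(C[C:5]2=[CH:2][O:1][N:3](C3CC3)[CH2:7]2)n1`. The trifluoromethyl member: `C1CC1[N+:3](=[CH2:7])[O-:1].FC(F)(F)C[C:5]#[CH:2]>>FC(F)(F)C[C:5]1=[CH:2][O:1][N:3](C2CC2)[CH2:7]1`. Read from left to right, both reactions drawn here are of one class: each is a 1,3-dipolar cycloaddition of a nitrone to an alkyne.

The single change between the two structures lies in the alkyne: the oxazol-2-yl member carries an oxazole ring where the trifluoromethyl member carries a trifluoromethyl group. Both reactions start from one nitrone, whose N3 bears a cyclopropyl ring and a formal positive charge, with O1 as the negatively charged oxygen and C7 as a methylene end doubly bonded to N3. Each alkyne is terminal: C2 carries the hydrogen, and C5 carries a methylene carbon. That methylene carbon holds the changed group, which stands on the atom next to C5 and on no atom that gains a bond; the oxazole ring is attached through its carbon between oxygen and nitrogen. In both reactions two bonds form, C7-C5 and O1-C2, and none breaks. C7-N3 drops to a single bond, and C5-C2 drops to a double bond. Each product is a neutral five-membered ring running O1, N3, C7, C5, C2, with the double bond between C5 and C2; N3 keeps its cyclopropyl ring, and C5 keeps the methylene carbon with the changed group.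

Either member's barrier starts from the separated molecules; electronic energy and the gas phase apply to every barrier here; one set of geometries, from B3LYP-D3(BJ)/def2-SVP, serves both levels; which barrier is the lower is said only for gaps over 1.0 kcal/mol. At B3LYP-D3(BJ)/def2-SVP the barrier is 7.1 kcal/mol for the oxazol-2-yl member and 8.0 kcal/mol for the trifluoromethyl member; the gap, 0.9 kcal/mol, is too close to call. The barriers at B3LYP-D3(BJ)/def2-TZVP are 12.3 kcal/mol for the oxazol-2-yl member and 13.6 kcal/mol for the trifluoromethyl member; the gap is 1.3 kcal/mol, and the lower barrier is the oxazol-2-yl member's. Going from B3LYP-D3(BJ)/def2-SVP to B3LYP-D3(BJ)/def2-TZVP, the barrier of the oxazol-2-yl member moves by +5.2 kcal/mol, that of the trifluoromethyl member by +5.6 kcal/mol; the trifluoromethyl member's barrier less the oxazol-2-yl member's makes a gap of +0.9 kcal/mol before the change and of +1.3 kcal/mol after, a move of 0.4 kcal/mol. Taking the counted pairs of the class together, 266 pairs of 274 reactions, the same change of level moves a barrier by 4.9 kcal/mol in the median and a pair's gap by 0.4 kcal/mol, sizes without sign; eight of ten gaps move by 0.8 kcal/mol or less; the order that is called at B3LYP-D3(BJ)/def2-SVP, in 183 pairs, stands at B3LYP-D3(BJ)/def2-TZVP in 165, is turned round in none and is too close to call in 18; this pair is one of those counted. Turning to a further pair of the class, carry the gap over from B3LYP-D3(BJ)/def2-SVP to B3LYP-D3(BJ)/def2-TZVP unchanged and allow 0.8 kcal/mol, which covers eight cases of ten; the barriers themselves move at least twice as far: 4.9 kcal/mol in the median against 0.4 kcal/mol; the 0.8 kcal/mol comes from the spread of the gaps' moves and says nothing of the error of either level. With 0.4 kcal/mol, the move of this pair's gap lies within the allowance of 0.8 kcal/mol; and an order that cannot be called at B3LYP-D3(BJ)/def2-SVP is called at B3LYP-D3(BJ)/def2-TZVP: the lower barrier is the oxazol-2-yl member's.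

How often such an estimate holds was counted on some computed cases of the class; for further cases it may hold less often.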